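Start with what sits on the reacting atoms in `CC(=C\O)/[CH:1]=[N:7]/C.O=[CH2:6]>>C/C(=C\O)[CH2:1][N:7](C)[CH:6]=O`. N7 carries a methyl group and is joined by a double bond to C1, so you are looking at an imine. C1 holds one hydrogen and is bonded to a carbon with a methyl group, and that carbon is double-bonded to a carbon bearing a hydroxy group. The partner is formaldehyde: C6 carries the oxygen and two hydrogens, one of them H6. What has to happen? C1-H6 forms, N7-C6 forms, C6-H6 breaks, and C1-N7 drops to a single bond. So two bonds form and one breaks, and H6 moves from C6 to C1. The reacting atoms make a ring of four atoms at the transition state.

What might these structures lead you to expect? The forecaster reasoned that N7 would act as a neutral nucleophile toward C6. It expected C6 to pyramidalise and the oxygen to take up negative charge. The forecaster thought that H6 would become hydridic only after this polarisation, so that N7-C6 would change before C6-H6. It reasoned that the two events would be staggered around one saddle point, giving a path in two stages. The forecaster argued that the tight ring of four atoms would make the barrier costly. It expected a transition state central overall.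

Now you follow the path. One convention comes with it: what follows is electronic energy at B3LYP-D3(BJ)/def2-SVP in the gas phase wherever nothing else is named, with each barrier counted from the complex of the two partners. Bond orders are Wiberg bond orders in the IAO basis and charges are IAO charges.

Keep your eye on N7-C6, C1-H6 and C6-H6: at 27% of the stretch of the path in which the bonds change the electronic energy at B3LYP-D3(BJ)/def2-SVP in the gas phase is 32.2 kcal/mol above the complex of the two partners, with C1-H6 at 2.02 Å (bond order 0.02), N7-C6 at 1.78 Å (0.45), C6-H6 at 1.14 Å (0.85).

How high is the pass? The calculation finds a barrier in electronic energy above the complex of the two partners at B3LYP-D3(BJ)/def2-SVP in the gas phase that comes to 43.8 kcal/mol. Right beside it stands a barrier in electronic energy above the complex of the two partners at ωB97M-V/def2-TZVP//B3LYP-D3(BJ)/def2-SVP in the gas phase that comes to 46.9 kcal/mol. The blind forecast of 40.0 kcal/mol for the barrier in electronic energy above the complex of the two partners at B3LYP-D3(BJ)/def2-SVP in the gas phase lies 3.8 kcal/mol under the calculated value.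

Where does the transition state lie? The transition state comes at 50% of the stretch of the path in which the bonds change. The blind forecast that the transition state would be central does not hold: judged by how far the bond changes have come, the transition state is early.

Do the bonds change together or one after the other? Along the path C6-H6 and C1-H6 change together. The shape of the path comes next: the blind forecast that the path would run in two stages does not hold: the path has a single stage. On the sequence of N7-C6 and C6-H6, the forecast that N7-C6 would change before C6-H6 along the path has the numbers leaning in its favour: early on the path they put N7-C6 ahead, though not by enough on every measure for a firm call.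

Now look again at C1-H6, N7-C6 and C6-H6: at 97% of the stretch of the path in which the bonds change the electronic energy at B3LYP-D3(BJ)/def2-SVP in the gas phase is 10.9 kcal/mol below the complex of the two partners, with C1-H6 at 1.13 Å (bond order 0.91), N7-C6 at 1.42 Å (1.06), C6-H6 at 2.09 Å (0.01). At 97% of that stretch the path is not yet at its end: the energy there lies 22.9 kcal/mol above the minimum at the product end of the path. For the whole step, the calculation gives a -33.8 kcal/mol reaction energy in electronic energy between the minima at the two ends of the path at B3LYP-D3(BJ)/def2-SVP in the gas phase.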